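Which bonds have to be made and broken when this nitroalkane splits into two molecules?

In `CC[CH2:3][C:7](C)(C)[N+:8](=[O:2])[O-:4]>>CC[CH:3]=[C:7](C)C.[N:8](=[O:2])[OH:4]`, one bond has to be made, H3-O4, and two have to be broken, H3-C3 and C7-N8. As drawn, from left to right, this step is a five-centre loss of nitrous acid from a nitroalkane.

The reactant, `CC[CH2:3][C:7](C)(C)[N+:8](=[O:2])[O-:4]`, is a single neutral molecule. Its nitro group sits on C7, a quaternary carbon that also bears two methyl groups. Within that group, N8 carries the formal positive charge and O4 the formal negative one. The neighbouring carbon, C3, is a methylene carbon with an ethyl group, and H3 is one of its two hydrogens. The product side holds two neutral molecules. C3-C7 rises to a double bond, and this makes `CC[CH:3]=[C:7](C)C` an alkene with both methyl groups at its C7 end. The other product, `[O:2]=[N:8][OH:4]`, is nitrous acid, in which N8 has no formal charge and O4 is a hydroxyl oxygen.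

Everything here is at B3LYP-D3(BJ)/def2-SVP in the gas phase, the geometries and harmonic frequencies too; both reaction energies are taken between the separate, relaxed molecules of the two sides, the reactant side's energy being taken off the product side's; throughout this class one molecule becomes two; each species counts as an ideal gas at 1 atm, 298.15 K. A correction of -16.7 kcal/mol leads from this step's reaction energy of 27.1 kcal/mol in electronic energy to 10.4 kcal/mol in free energy. By itself the entropy term is -13.4 kcal/mol: each of the two products has translation and rotation of its own, where the one reactant had a single share; zero-point energy and thermal enthalpy make up the other -3.3 kcal/mol of the correction. Over all 8,144 computed steps in which one molecule becomes two, whatever their class, none larger than 24 non-hydrogen atoms, the middle one of the corrections is -15.1 kcal/mol; four in five stay between -17.1 kcal/mol and -13.3 kcal/mol; where no class is known, take 15.1 kcal/mol off the electronic reaction energy and keep a margin of 2.0 kcal/mol. The margin is too narrow for some kinds of splitting, though, which take off about 18 kcal/mol. Within the class, over 66 counted steps, the correction has its median at -16.3 kcal/mol; -17.2 kcal/mol to -15.7 kcal/mol holds four of five; this step's own correction lies inside that range. Knowing the class sharpens the estimate: take 16.3 kcal/mol off the electronic reaction energy of a further step to reach the one in free energy, margin 0.9 kcal/mol (how far that range reaches from its median); such a margin covers the correction alone and says nothing of how accurate either reaction energy is. This step by the coarser rule: 12.0 kcal/mol, against 10.4 kcal/mol from the calculation, a gap of 1.6 kcal/mol, inside that rule's margin of 2.0 kcal/mol. The class's rule on this step: 27.1 kcal/mol less 16.3 kcal/mol gives 10.8 kcal/mol, 0.4 kcal/mol from the computed 10.4 kcal/mol, inside the class's margin of 0.9 kcal/mol; the nearer estimate is the class's.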